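`COC/[CH:6]=[CH:3]/[CH2:4][CH2:1]/[CH:2]=[CH:9]/C`

The bond C9-C6 forms and the bond C1-C4 breaks in the same step. C2-C1 rises to a double bond, C4-C3 rises to a double bond, C9-C2 drops to a single bond and C3-C6 drops to a single bond. The reactant, `COC/[CH:6]=[CH:3]/[CH2:4][CH2:1]/[CH:2]=[CH:9]/C`, is an open chain of eight carbons that ends in a methoxy group. It holds two double bonds, one between C3 and C6 and one between C2 and C9, each drawn trans. Two methylene carbons, C4 and C1, link these double bonds, with C4 joined to C3 and C1 joined to C2. The outer alkene carbons carry the substituents: C6 bears a methoxymethyl group and C9 bears a methyl group. Each of C3 and C2 bears one hydrogen, and the methylene carbons C4 and C1 bear two hydrogens each. The reacting atoms are C6, C3, C4, C1, C2 and C9, and at the transition state they form a ring of six atoms, shaped as a boat. The product, `COC[C@H:6]([C@H:9](C)[CH:2]=[CH2:1])[CH:3]=[CH2:4]`, is an isomer of the reactant, and like the reactant it is acyclic. Its chain of six carbons runs C4, C3, C6, C9, C2, C1, with a double bond at each end, and C4 and C1 are now terminal methylene carbons. C6 holds the methoxymethyl group, one hydrogen and a vinyl group made up of C3 and C4. C9 holds the methyl group, one hydrogen and a vinyl group made up of C2 and C1. The two substituents, which stand at opposite ends of the diene in the reactant, thus sit on neighbouring carbons at the centre of the new diene. C6 and C9 are stereocentres in the product, each drawn with a defined configuration; the reactant has none.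

As drawn, this reaction is a Cope rearrangement; a card of that class is counted over 34 such reactions that we have computed ourselves, each with a path that joins its two ends; all of them are computed here along the path that passes through a boat-shaped saddle point, and start from a 1,6-disubstituted 1,5-diene. Energies are electronic energies at ωB97M-V/def2-TZVP//B3LYP-D3(BJ)/def2-SVP in the gas phase; a barrier counts from the minimum at the reactant end of the path. From 45.8 kcal/mol to 49.7 kcal/mol run the middle eight tenths of the card's barriers; the median of all is 47.8 kcal/mol. Tried on its own members, each left out in turn, the median of the others misses the calculated barrier by 1.5 kcal/mol on the mean; 68% of these estimates lie within two kcal/mol. For this reaction the estimate, the median of the other members, is 47.6 kcal/mol. Its calculated barrier is 49.8 kcal/mol. Against the card's middle eight tenths this barrier lies at the span's upper edge. The estimate is 2.2 kcal/mol too low; this miss is larger than the card's mean error, 1.5 kcal/mol. At the saddle point, C9-C6 measures 2.28 Å to 2.35 Å in eight of ten of the card's reactions, 2.31 Å by the card's estimate and 2.28 Å in the calculation; C1-C4 measures 2.31 Å to 2.44 Å in eight of ten of the card's reactions, 2.38 Å by the card's estimate and 2.32 Å in the calculation. As judged by how far its bonds have changed, the saddle point is central.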